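The bonds to be made and broken are read from the drawing: `[CH:1]#[N+:7][CH2-:5].C[C:4]#[C:8]c1ccoc1>>C[C:4]1=[C:8](c2ccoc2)[CH2:5][N:7]=[CH:1]1`. As drawn, from left to right, this step is a 1,3-dipolar cycloaddition of a nitrile ylide to an alkyne.

Two bonds form, C1-C4 and C5-C8, and each joins an end of the nitrile ylide `[CH:1]#[N+:7][CH2-:5]` to a carbon of the alkyne `C[C:4]#[C:8]c1ccoc1`. None of the drawn bonds breaks outright. C1 is the end of the ylide that carries a single hydrogen, and its bond to the central nitrogen, N7, is drawn triple. C5 is the opposite end, a methylene carbon. N7 bears the formal positive charge of the ylide and C5 the formal negative charge. In the alkyne, C4 carries a methyl group. C8 carries a furan ring, bonded through a ring carbon that is not adjacent to the oxygen. The new bond C1-C4 therefore links the hydrogen-bearing end of the ylide to the methyl-bearing alkyne carbon, and the new bond C5-C8 links the methylene end to the furan-bearing alkyne carbon. C4-C8, triple on the reactant side, is a double bond on the product side. The carbon-nitrogen bond at C1 is drawn double there, and the two formal charges are gone. The product `CC1=C(c2ccoc2)CN=C1` is one neutral molecule containing a new five-membered ring with one nitrogen atom.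

A reaction energy here is the product side's energy less the reactant side's, taken between the separate, relaxed molecules of the two sides; a single level serves throughout, B3LYP-D3(BJ)/def2-SVP in the gas phase, for geometries and harmonic frequencies too; throughout this class two molecules become one; 298.15 K, every species an ideal gas at 1 atm. This step has an electronic reaction energy of -91.0 kcal/mol; in free energy it stands at -70.8 kcal/mol: a correction of +20.2 kcal/mol. Two molecules end as one, so free motion has turned into vibration: the entropy term alone comes to +15.8 kcal/mol; beside the entropy term stands +4.4 kcal/mol of zero-point energy and thermal enthalpy. Taking every class together, over 22,021 computed steps in which two molecules become one, none larger than 28 non-hydrogen atoms, +18.1 kcal/mol is the median correction, and from +16.1 kcal/mol to +19.7 kcal/mol lie four in five; a step of an unknown class can go by this: add 18.1 kcal/mol to its electronic reaction energy, give or take 2.0 kcal/mol. The margin is too narrow for some kinds of joining, though, whose correction is only about 15 kcal/mol. +19.5 kcal/mol is the median correction of 296 counted steps of this one class; four in five of them lie from +18.7 kcal/mol to +20.5 kcal/mol; the step told here stands inside that range. The reaction energy in free energy of a further step of this class is estimated by its electronic reaction energy plus 19.5 kcal/mol, the margin being 1.0 kcal/mol, that range's farthest reach from its median; the margins told here describe the correction's spread, not the reaction energy's accuracy. This step by the coarser rule: -72.9 kcal/mol, against -70.8 kcal/mol from the calculation, a gap of 2.1 kcal/mol, outside that rule's margin of 2.0 kcal/mol. The class's rule yields -91.0 kcal/mol plus 19.5 kcal/mol, that is -71.5 kcal/mol, and leaves 0.7 kcal/mol to the computed -70.8 kcal/mol: inside the class's margin of 1.0 kcal/mol; on this step the class's rule is the closer of the two.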